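A: The left side of `Fc1cc(F)cc([C:9]2=[C:4](Cl)[C:5](=[O:7])[C:8](=[O:3])[O:2]2)c1>>[O+:3]#[C-:8].Fc1cc(F)cc([C:9](=[O:2])[C:4](Cl)=[C:5]=[O:7])c1` holds a five-membered ring. O2 links C8 to C9. C9 carries a phenyl ring with two fluorines, C4 carries chlorine, and C5 and C8 each carry a carbonyl oxygen, O7 and O3.

B: And what happens to it?

A: As drawn, from left to right, this step is a loss of carbon monoxide from a furan-2,3-dione to an alpha-oxoketene.

B: Which bonds does that take?

A: O2-C8 and C8-C5 break, and C8 leaves with O3 as carbon monoxide. O2-C9 rises to a double bond, C5-C4 rises to a double bond, C8-O3 rises to a triple bond, and C4-C9 drops to a single bond.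

B: Two questions, then. How high is the saddle point above the reactant, and how many numbers can one saddle point carry?

A: The level is ωB97M-V/def2-TZVP//B3LYP-D3(BJ)/def2-SVP in the gas phase and the energies are given in electronic energy, unless something else is named; a barrier is counted from the reactant at its lowest located minimum. The calculation places the step at a 32.3 kcal/mol barrier in electronic energy above the reactant at its lowest located minimum at ωB97M-V/def2-TZVP//B3LYP-D3(BJ)/def2-SVP in the gas phase.

B: That is the bare electronic energy. What comes with zero-point energy?

A: The step then has a 29.3 kcal/mol barrier in electronic energy with zero-point energy above the reactant at its lowest located minimum at ωB97M-V/def2-TZVP//B3LYP-D3(BJ)/def2-SVP in the gas phase.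

B: And enthalpy?

A: Here the step shows a 30.1 kcal/mol barrier in enthalpy above the reactant at its lowest located minimum at ωB97M-V/def2-TZVP//B3LYP-D3(BJ)/def2-SVP in the gas phase.

B: What about the free energy of activation?

A: The free energy of activation is the Gibbs energy of the saddle point minus that of the reactant minimum, the quantity that enters the rate constant of transition state theory. The harmonic treatment gives a 28.0 kcal/mol barrier in free energy (harmonic, 1 atm) above the reactant at its lowest located minimum at ωB97M-V/def2-TZVP//B3LYP-D3(BJ)/def2-SVP in the gas phase.

B: And with the low modes treated differently?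

A: The step then has a 28.4 kcal/mol barrier in free energy (low modes after Grimme, 1 atm) above the reactant at its lowest located minimum at ωB97M-V/def2-TZVP//B3LYP-D3(BJ)/def2-SVP in the gas phase.

B: What does the molar standard state give?

A: At that standard state the harmonic treatment gives a 28.0 kcal/mol barrier in free energy (harmonic, 1 M) above the reactant at its lowest located minimum at ωB97M-V/def2-TZVP//B3LYP-D3(BJ)/def2-SVP in the gas phase. The other treatment gives a 28.4 kcal/mol barrier in free energy (low modes after Grimme, 1 M) above the reactant at its lowest located minimum at ωB97M-V/def2-TZVP//B3LYP-D3(BJ)/def2-SVP in the gas phase.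

B: Now keep the geometries and change the level.

A: With the saddle point and the minima on both sides kept as optimised at B3LYP-D3(BJ)/def2-SVP, the barrier in electronic energy above the reactant at its lowest located minimum in the gas phase comes to 34.6 kcal/mol at B3LYP-D3(BJ)/def2-SVP, 35.8 kcal/mol at M06-2X/6-31G(d), 38.5 kcal/mol at ωB97X-D/def2-SVP and 32.3 kcal/mol at ωB97M-V/def2-TZVP.

B: And each against the geometry's own level?

A: Going from B3LYP-D3(BJ)/def2-SVP to M06-2X/6-31G(d)//B3LYP-D3(BJ)/def2-SVP, in electronic energy in the gas phase, raises the barrier, counted from the reactant at its lowest located minimum, by 1.2 kcal/mol. Going from B3LYP-D3(BJ)/def2-SVP to ωB97X-D/def2-SVP//B3LYP-D3(BJ)/def2-SVP, in electronic energy in the gas phase, raises the barrier, counted from the reactant at its lowest located minimum, by 3.8 kcal/mol.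

B: Where does the step lead?

A: The step ends with a reaction energy in electronic energy between the minima at the two ends of the path at ωB97M-V/def2-TZVP//B3LYP-D3(BJ)/def2-SVP in the gas phase that comes to 17.8 kcal/mol. The path also carries a reaction energy in electronic energy between the minima at the two ends of the path at B3LYP-D3(BJ)/def2-SVP in the gas phase that comes to 25.2 kcal/mol.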